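`N#CC[N:8]=[N+:5]=[N-:1].C[C:3]([N+](=O)[O-])=[CH2:4]`

Ring of atoms where the bonds change: five of them, N8, N5 and N1 from one molecule, C3 and C4 from the other. The step as drawn: `N#CC[N:8]=[N+:5]=[N-:1].C[C:3]([N+](=O)[O-])=[CH2:4]>>C[C@@:3]1([N+](=O)[O-])[N:8](CC#N)[N:5]=[N:1][CH2:4]1`.

The step drawn here, read from left to right, is a 1,3-dipolar cycloaddition of an azide to an alkene.

On the left, `N#CC[N:8]=[N+:5]=[N-:1]` is the azide: a chain of three nitrogens, N8, N5 and N1, drawn with a plus charge on N5 and a minus charge on N1. N8 is the inner end of that chain and carries the cyanomethyl group, a methylene leading out to the cyano group. Its partner, `[CH2:4]=[C:3](C)[N+](=O)[O-]`, is a three-carbon alkene with the double bond C3-C4. The nitro group and a methyl group sit on C3, and C4 is a methylene end.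

Two bonds form, N8-C3 and N1-C4. The substituted nitrogen of the azide thus ends up on the carbon with the nitro group, and the terminal nitrogen on the methylene end. C3-C4 drops to a single bond. N8-N5 drops to a single bond too.

On the right stands one molecule, `C[C@:3]1([N+](=O)[O-])[CH2:4][N:1]=[N:5][N:8]1CC#N`, a five-membered ring with three nitrogens in a row. The plus and minus charges on N5 and N1 are gone from the drawing. C3 is now a stereocentre, drawn with one configuration.

Everything here is at B3LYP-D3(BJ)/def2-SVP in the gas phase, the geometries and harmonic frequencies too; throughout this class two molecules become one; for both reaction energies the reactant side's energy is taken off the product side's: a difference between the separate, relaxed molecules of the two sides; 298.15 K, every species an ideal gas at 1 atm.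

This step has an electronic reaction energy of -31.5 kcal/mol; in free energy it stands at -14.3 kcal/mol: a correction of +17.2 kcal/mol.

Two molecules end as one, so free motion has turned into vibration: the entropy term alone comes to +14.6 kcal/mol; the rest of the correction, +2.6 kcal/mol, is zero-point energy and thermal enthalpy.

Whatever the class, over 22,021 computed steps in which two molecules become one, the largest with 28 non-hydrogen atoms, the corrections have their median at +18.1 kcal/mol; +16.1 kcal/mol to +19.7 kcal/mol holds four in five; for a step whose class is not counted, that gives: electronic reaction energy plus 18.1 kcal/mol, margin 2.0 kcal/mol. That margin comes from the classes counted, most of them cycloadditions, and does not hold for every class: many steps that join two molecules add only about 15 kcal/mol.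

The 636 steps counted for this class have their median correction at +17.5 kcal/mol, and four in five of the corrections lie between +16.6 kcal/mol and +18.5 kcal/mol; the step told here stands inside that range.

With the class known, add 17.5 kcal/mol to a further step's electronic reaction energy to get the one in free energy, with a margin of 1.0 kcal/mol, as far as that range reaches from the median; it is the correction's spread that the margin measures: how accurate the reaction energy is at this level is another matter.

This step by the coarser rule: -13.4 kcal/mol, against -14.3 kcal/mol from the calculation, a gap of 0.9 kcal/mol, inside that rule's margin of 2.0 kcal/mol.

With the class known, -31.5 kcal/mol plus 17.5 kcal/mol comes to -14.0 kcal/mol, which leaves 0.3 kcal/mol to the computed -14.3 kcal/mol, inside the class's margin of 1.0 kcal/mol; of the two the class's rule lands nearer.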